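`CC(C)(C)[C:6]1=[C:7](Cl)[C@H:9]2CC[C@@H:4]1[C:5]2=[O:1]`

The ketone carbon C5 carries O1 and is bonded to C4 and to C9. Each of C4 and C9 holds one hydrogen, and a chain of two methylene groups forms a second link between them. C4 is also bonded to C6, which carries the tert-butyl group. C9 is also bonded to C7, which carries the chlorine atom. C6 and C7 share the one carbon-carbon double bond of the reactant. The tert-butyl group and the chlorine atom thus stand one atom away from the two carbons that hold C5. The step as drawn is `CC(C)(C)[C:6]1=[C:7](Cl)[C@H:9]2CC[C@@H:4]1[C:5]2=[O:1]>>CC(C)(C)[C:6]1=[CH:4]CC[CH:9]=[C:7]1Cl.[C-:5]#[O+:1]`.

As drawn, from left to right, this step is a cheletropic loss of carbon monoxide from a cyclic ketone to a diene.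

Reading the two sides of the arrow, C9-C5 and C4-C5 break, and no new sigma bond forms. C5 leaves with O1 as carbon monoxide. The remaining ring holds C4, C6, C7, C9 and the two methylene carbons. As drawn, C9-C7 rises to a double bond, C6-C4 rises to a double bond, and C7-C6 drops to a single bond. C5-O1 goes from the double bond of the ketone to the triple bond of carbon monoxide. The drawing leaves open how high the barrier stands, where on the path it comes, and in what order the two breaking bonds go.

To follow these bonds along the path, two conventions are needed. The bond orders are of Wiberg's kind, in the IAO basis. Unless something else is named, an energy here is an electronic energy at B3LYP-D3(BJ)/def2-SVP in the gas phase and a barrier is counted from the minimum at the reactant end of the path. Look at C5 and its bonds to C9 and C4: once 27% of the stretch of the path in which the bonds change lies behind, the electronic energy at B3LYP-D3(BJ)/def2-SVP in the gas phase has come to 27.5 kcal/mol above the minimum at the reactant end of the path; C9-C5 measures 1.87 Å (bond order 0.67), C4-C5 measures 1.86 Å (0.68).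

Where does the transition state lie? The transition state comes at 50% of the stretch of the path in which the bonds change. How high does the energy stand there? The climb comes out as a 36.7 kcal/mol barrier above the minimum at the reactant end of the path, in electronic energy at B3LYP-D3(BJ)/def2-SVP in the gas phase. Beside that stands a 40.6 kcal/mol barrier above the minimum at the reactant end of the path, in electronic energy at ωB97M-V/def2-TZVP//B3LYP-D3(BJ)/def2-SVP in the gas phase.

How far have the two breaking bonds come by then? Early or late is judged here by the bond orders: on average the two breaking bonds have come 58% of their way at the transition state (early under 40%, late over 60%), which makes it central; the place on the way, in per cent of the stretch, is a second measure.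

Do C9-C5 and C4-C5 change together or one after the other? Along the path C9-C5 and C4-C5 change together. Bond by bond, C9-C5 has made half of its change by 44% of the stretch of the path in which the bonds change, and C4-C5 has made half of its change by 45% of that stretch.

Look again at C5 and its bonds to C9 and C4: once 99% of the stretch of the path in which the bonds change lies behind, the electronic energy at B3LYP-D3(BJ)/def2-SVP in the gas phase has come to 21.9 kcal/mol above the minimum at the reactant end of the path; C9-C5 measures 2.64 Å (bond order 0.05), C4-C5 measures 2.63 Å (0.05). At 99% of that stretch the path is not yet at its end: the energy there lies 11.2 kcal/mol above the minimum at the product end of the path. The step has a reaction energy that comes to 10.7 kcal/mol between the minima at the two ends of the path, in electronic energy at B3LYP-D3(BJ)/def2-SVP in the gas phase.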